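`C[C:2]([CH3:9])=[CH:8]/[CH:3]=[N:5]/c1ccco1`

Two methyl groups sit on C2, which is double-bonded to C8. One of them is C9, the carbon that carries the hydrogen H9, and the other has no part in the bond changes. C8 bears one hydrogen and is joined to C3, which also bears one hydrogen and is double-bonded to N5. The reactant is an imine, and N5 carries a furan ring, attached through the ring carbon next to the ring oxygen. Drawn out, the step reads `C[C:2]([CH3:9])=[CH:8]/[CH:3]=[N:5]/c1ccco1>>C[C:2](=[CH2:9])/[CH:8]=[CH:3]\[NH:5]c1ccco1`. As drawn, from left to right, this step is a [1,5] sigmatropic shift of hydrogen from a methyl group, cis to the imine carbon and facing the lone pair of nitrogen, to the nitrogen of a 1-azadiene, giving a dienamine. The atoms N5, C3, C8, C2 and C9 make a chain of five, with H9 on the end carbon. The bond H9-C9 breaks and the bond H9-N5 forms. C3-N5 and C2-C8 each drop to a single bond. In the product, C9-C2 and C8-C3 are the new double bonds: C9 is now a terminal methylene, and N5 bears the former H9, C3 and the furan ring. Electronic energies in the gas phase, barriers from the reactant at its lowest located minimum; both levels on geometries from B3LYP-D3(BJ)/def2-SVP. From B3LYP-D3(BJ)/def2-SVP to ωB97M-V/def2-TZVP this step's barrier goes from 29.7 kcal/mol to 32.6 kcal/mol: by +2.9 kcal/mol. The 193 steps of its class computed alike show +4.1 kcal/mol in the median for that change, eight of ten between +3.4 kcal/mol and +4.7 kcal/mol: this step lies under the lower end of that span. Take what B3LYP-D3(BJ)/def2-SVP gives for the barrier of a next step computed alike, add the class's median, and the result estimates the ωB97M-V/def2-TZVP barrier within an allowance of 0.7 kcal/mol: for eight of ten or more of the counted steps the allowance was enough. Left as they are, this step's two barriers are 2.9 kcal/mol apart; the sum with the median, 33.8 kcal/mol, is 1.2 kcal/mol off, outside the allowance. This step belongs to the 193 steps counted.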